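`C/[C:4](O)=[C:6](\N)[C:5](=[O:1])[OH:3]`

Let me fix what stays the same. Both reactants carry a carboxylic acid group on C6, an amino group on C6, and a hydroxyl group on C4. In both, the acid's own hydroxyl oxygen O3 moves across. C4-O3 forms. C5-O3 breaks. The reacting atoms C4, C6, C5 and O3 close a ring of four atoms at the transition state. What is left at C5 is a ketene unit with O1, and C4 ends up with two hydroxyl groups.

Now the one change. I take the methyl member, `C/[C:4](O)=[C:6](\N)[C:5](=[O:1])[OH:3]>>C[C:4](O)([OH:3])[C:6](N)=[C:5]=[O:1]`, and set it against the hydrogen member, `N/[C:6]([C:5](=[O:1])[OH:3])=[CH:4]/O>>N[C:6](=[C:5]=[O:1])[CH:4](O)[OH:3]`. The varied group sits on C4 itself, an atom that takes on a new bond.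

My questions. What does the group on C4 do to the height of the climb? How long is the new bond to C4 at the saddle point in each member? Does the breaking bond at C5, two atoms away from the group, respond at all? Where does the step end in energy?

I need an energy convention here: the level is ωB97M-V/def2-TZVP//B3LYP-D3(BJ)/def2-SVP in the gas phase and the energies are given in electronic energy, unless something else is named; a barrier is counted from the minimum at the reactant end of the path. For the climb, the calculation gives that going from the hydrogen member to the methyl member lowers the barrier in electronic energy above the minimum at the reactant end of the path at ωB97M-V/def2-TZVP//B3LYP-D3(BJ)/def2-SVP in the gas phase by 3.7 kcal/mol, from 62.5 kcal/mol to 58.8 kcal/mol.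

Next, the saddle points, one member at a time. The group stands on C4. I ask about C4-O3, then about C5-O3. The calculation finds that C5-O3 at the transition state of the methyl member, 1.58 Å, is shorter than C4-O3, 1.92 Å. In the other geometry, C4-O3 at the transition state of the hydrogen member, 1.93 Å, is longer than C5-O3, 1.55 Å.

I also want to know how far each bond has come, and for that bond orders are Wiberg bond orders in the IAO basis, at B3LYP-D3(BJ)/def2-SVP. Setting the two saddle points side by side, the calculation finds that the two members are about the same in the C4-O3 distance, the C5-O3 distance, the share of its change in bond order that C4-O3 has made and the share of its change in bond order that C5-O3 has made, all at the transition state. As for the place on the path, the transition state is early in both members.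

Then the end of the step. The calculation finds that the reaction energy in electronic energy between the minima at the two ends of the path at ωB97M-V/def2-TZVP//B3LYP-D3(BJ)/def2-SVP in the gas phase for the hydrogen member, 30.4 kcal/mol, and that for the methyl member, 30.9 kcal/mol, are about the same.

One check remains: the climb at the geometry's own level. The calculation gives a 61.5 kcal/mol barrier in electronic energy above the minimum at the reactant end of the path at B3LYP-D3(BJ)/def2-SVP in the gas phase for the methyl member. It gives a 64.6 kcal/mol barrier in electronic energy above the minimum at the reactant end of the path at B3LYP-D3(BJ)/def2-SVP in the gas phase for the hydrogen member.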